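`[CH:7]1([CH2:5][CH2:3][N:4](Cc2cc3ccc(cc3cc2)F)[CH2:6][CH2:1]1)[N:2](C(=O)c1ccccc1)C`

A methylene links N4 to a fluorinated naphthalene, and across the ring C7 carries N2, an amide nitrogen bearing a methyl and a benzoyl group: `[CH:7]1([CH2:5][CH2:3][N:4](Cc2cc3ccc(cc3cc2)F)[CH2:6][CH2:1]1)[N:2](C(=O)c1ccccc1)C`.
What happens here is a piperidine ring passing out of its chair.
The ring runs C1-C6-N4-C3-C5-C7 and closes from C7 back onto C1, and those atoms are the moving part, with the naphthalene arm and the amide riding along on them.
C1, C6, C3 and C5 are bare methylenes, leaving N4 and C7 as the only ring atoms with substituents.
The origin of coordinates and energies is a neural network potential named OrbMol v2.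
The drawing leaves plenty open, so here are my questions.
Which shape does the ring reach at each minimum?
Where does N2 point in the chair?
Does N4 stay pyramidal along the way, or does it flatten?
How much pucker does the ring carry at the saddle?
How high does the barrier lie, and how far above the start does the second minimum end up?
Taking the shapes in order:
the ring starts as a chair and finishes as a boat-like form.
In the chair, N2 on C7 is equatorial.
In the chair the sum of the three bond angles at N4 is about 350°, at the saddle point 347°, in the boat-like form about 345°.
The total pucker of the ring reads 0.57 Å at the transition state, against 0.57 Å in the chair and 0.77 Å in the boat-like form.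
The potential imitates ωB97M-V with def2-TZVPD.
Now for the energies along the path from the chair to the boat-like form.
Gas-phase electronic energy is meant, measured from the first minimum.
The ring passes over a saddle point 10.3 kcal/mol above the start.
The barrier belongs to one initial conformer.
The second minimum sits 3.5 kcal/mol above the first.
The profile also gives 6.8 kcal/mol for the reverse step.
The step stops short of the other chair, which was not calculated.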